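Which bonds have to be made and broken in `CC[C:3]1=[C:5](C)[C@H:11]2[N:9]=[N:4][C@:2]1(C)[N:8]=[N:10]2>>CC[c:3]1[c:2](C)[n:4][n:9][cH:11][c:5]1C.[N:10]#[N:8]`, and what barrier does the calculation give for the step?

The step drawn here, read from left to right, is a retro-Diels-Alder loss of dinitrogen from the bicyclic adduct of an azine and an alkyne.

C2-N8 and N10-C11 are the two bonds that break, and the drawing makes no bond between atoms that were apart. The reactant is a bicycle with C2 and C11 as bridgeheads and three bridges of two atoms between them. One bridge runs through C3 and C5, drawn double between them, with an ethyl group on C3 and a methyl group on C5. A second bridge runs through N4 and N9, and a third through N8 and N10, each drawn double. Cutting C2-N8 and N10-C11 frees the third bridge as dinitrogen, with N8-N10 now a triple bond. The new ring is a pyridazine of six atoms, C2, C3, C5, C11, N9 and N4, with its two nitrogens adjacent; in it C2 bears a methyl group and C11 a hydrogen.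

Geometries from B3LYP-D3(BJ)/def2-SVP; on them electronic energies in the gas phase, barriers from the reactant at its lowest located minimum. This step's barrier is 1.3 kcal/mol at B3LYP-D3(BJ)/def2-SVP and 0.9 kcal/mol at B3LYP-D3(BJ)/def2-TZVP: it moves by -0.4 kcal/mol. Its class, 54 steps computed alike, has a median of -0.5 kcal/mol for that change, with eight of ten from -0.6 kcal/mol to -0.4 kcal/mol: this step lies at the upper edge of that span. The class's median added to the barrier at B3LYP-D3(BJ)/def2-SVP estimates the barrier at B3LYP-D3(BJ)/def2-TZVP for a next step computed alike, 0.1 kcal/mol being the allowance: it held in eight of ten or more of these steps. Taken as it is, this step's barrier at B3LYP-D3(BJ)/def2-SVP misses the one at B3LYP-D3(BJ)/def2-TZVP by 0.4 kcal/mol; with the median added the sum reads 0.8 kcal/mol and misses by 0.1 kcal/mol: within the allowance. This step is itself among the 54 steps counted.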